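Two bonds have to break in `C[C:4]1=[C:5](c2cccc(F)c2)[CH2:9][S:8](=O)(=O)[CH2:2]1`: C9-S8 and C2-S8, the links from sulfur to the two methylene carbons of the ring. No new pair of atoms is joined. The carbon skeleton changes its bonding instead: C9-C5 rises to a double bond, C4-C2 rises to a double bond, and C5-C4 drops to a single bond. The methyl group stays on C4 and the fluorophenyl group stays on C5. What leaves the ring is `O=S=O`, and what remains is `C=C(C)C(=C)c1cccc(F)c1`.

The step drawn here, read from left to right, is a cheletropic loss of sulfur dioxide from a 3-sulfolene to a diene.

A careful reader asks what "the barrier" of this step means. There is one saddle point. How many numbers belong to it? Which kind of energy is being quoted, and from which zero? Before any number can answer, the terms of the count have to be on the table. Unless something else is named, an energy here is an electronic energy at ωB97M-V/def2-TZVP on geometries from B3LYP-D3(BJ)/def2-SVP in the gas phase, and a barrier is counted from the reactant at its lowest located minimum.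

On those terms the step has a barrier in electronic energy above the reactant at its lowest located minimum at ωB97M-V/def2-TZVP//B3LYP-D3(BJ)/def2-SVP in the gas phase that comes to 35.0 kcal/mol. What changes once the nuclei are allowed their vibrations? With zero-point energy counted, the step shows a barrier in electronic energy with zero-point energy above the reactant at its lowest located minimum at ωB97M-V/def2-TZVP//B3LYP-D3(BJ)/def2-SVP in the gas phase that comes to 32.9 kcal/mol.

The enthalpy of activation is the enthalpy of the saddle point minus that of the reactant, with thermal motion and the pressure-volume term included on both sides. In the calculation, the same saddle point carries a barrier in enthalpy above the reactant at its lowest located minimum at ωB97M-V/def2-TZVP//B3LYP-D3(BJ)/def2-SVP in the gas phase that comes to 33.3 kcal/mol.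

Two further decisions come next, and each has to be named before a figure means anything. How are the low modes handled? Taken as harmonic, they yield a barrier in free energy (harmonic, 1 atm) above the reactant at its lowest located minimum at ωB97M-V/def2-TZVP//B3LYP-D3(BJ)/def2-SVP in the gas phase that comes to 32.0 kcal/mol. Handled after Grimme, they yield a barrier in free energy (low modes after Grimme, 1 atm) above the reactant at its lowest located minimum at ωB97M-V/def2-TZVP//B3LYP-D3(BJ)/def2-SVP in the gas phase that comes to 32.2 kcal/mol. Which standard state applies? The molar standard state gives the harmonic treatment a barrier in free energy (harmonic, 1 M) above the reactant at its lowest located minimum at ωB97M-V/def2-TZVP//B3LYP-D3(BJ)/def2-SVP in the gas phase that comes to 32.0 kcal/mol. For the treatment after Grimme it gives a barrier in free energy (low modes after Grimme, 1 M) above the reactant at its lowest located minimum at ωB97M-V/def2-TZVP//B3LYP-D3(BJ)/def2-SVP in the gas phase that comes to 32.2 kcal/mol.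

The zero itself deserves a check as well. The left side of the arrow holds one molecule, so no pair of separated partners enters the count. So far every count has begun at the zero named above. The path also has a minimum at its reactant end. What does the climb look like from that end? The step has a barrier in electronic energy above the minimum at the reactant end of the path at ωB97M-V/def2-TZVP//B3LYP-D3(BJ)/def2-SVP in the gas phase that comes to 35.0 kcal/mol.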